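`CC(C)/[CH:1]=[S+:5]/[O-:8].Fc1c(F)c(F)c([C:3]#[CH:4])c(F)c1F`

The bonds to look at are C1-C3, O8-C4, C1-S5, C3-C4 and S5-O8, and all five stand in this reaction: `CC(C)/[CH:1]=[S+:5]/[O-:8].Fc1c(F)c(F)c([C:3]#[CH:4])c(F)c1F>>CC(C)[C@H:1]1[S:5][O:8][CH:4]=[C:3]1c1c(F)c(F)c(F)c(F)c1F`. The step drawn here, read from left to right, is a 1,3-dipolar cycloaddition of a sulfine (a thiocarbonyl oxide) to an alkyne.

The molecule on the left is the sulfine. Its three reacting atoms form a chain: C1, S5, O8. C1 bears one hydrogen and an isopropyl group, and a double bond joins it to S5. S5 carries the formal plus charge. O8, joined to S5 by a single bond, carries the formal minus charge and bears nothing else.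

The second molecule is a terminal alkyne, with a triple bond between C3 and C4. C4 bears a single hydrogen. C3 bears a pentafluorophenyl group: a six-membered carbon ring attached through one ring carbon, with fluorine on each of the other five.

C1, the carbon end of the sulfine, forms a new bond to C3, the alkyne carbon that holds the aryl ring. O8, the oxygen end, forms a new bond to C4, the alkyne carbon that holds the hydrogen. So two bonds form, and no atom leaves either molecule. C1-S5 drops to a single bond, and C3-C4 drops to a double bond. S5-O8 is drawn as a single bond on both sides of the arrow. At the saddle point, C1, C3, C4, O8 and S5 form a ring of five atoms.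

The product holds a new five-membered ring with one sulfur, one oxygen and three carbons, and it carries no formal charges. C1 now bears four different groups, and the product is drawn with one configuration there. S5 is bound only to C1 and O8.

Both barriers count from the separated molecules, at B3LYP-D3(BJ)/def2-SVP, with geometries and harmonic frequencies of that level, as ideal gases at 298.15 K and 1 atm each; in this class two molecules meet at the saddle point. From electronic to Gibbs free energy a barrier adds three changes: zero-point energy, thermal enthalpy, and entropy times minus the temperature. The barrier goes from 7.5 kcal/mol in electronic energy to 21.3 kcal/mol in free energy: by +13.8 kcal/mol. Two molecules become one unit at the saddle point, so free motion turns into vibration: the entropy term alone comes to +13.2 kcal/mol. Over 615 counted reactions of the class: a median of +13.8 kcal/mol, +12.6 kcal/mol to +15.3 kcal/mol for four in five; here it lies inside that range. Among these reactions a correction of +13.8 kcal/mol brought the electronic barrier to the one in free energy, within a margin of 1.5 kcal/mol, in at least four cases in five. Here: 7.5 kcal/mol plus 13.8 kcal/mol makes 21.3 kcal/mol, against 21.3 kcal/mol computed: 0.0 kcal/mol apart, inside the margin. Oxidised sulfur needs a larger basis than def2-SVP. With the geometries unchanged, a better level, ωB97M-V/def2-TZVP, gives this step an electronic barrier of 19.7 kcal/mol.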